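A: Take the groups on the atoms that matter in `C[C:5]#[N+:8][N-:1]/[CH:6]=[N:3]/Cc1ccccc1>>C[c:5]1[n:8][n:1][cH:6][n:3]1Cc1ccccc1`: a methyl group sits on C5, a benzyl group sits on N3, and C6 carries one hydrogen.

B: What lies between C5 and N3?

A: A chain runs from C5 through N8 and N1 to C6 and on to N3. N8 bears the formal positive charge and N1 the formal negative charge. C5 is triply bonded to N8, and C6 is doubly bonded to N3.

B: And what has to change along that chain?

A: C5-N3 forms, so a five-membered ring closes, with the methyl group on C5 and the benzyl group on N3. C5-N8 drops from a triple to a double bond, C6-N3 drops to a single bond, and N1-C6 gains double-bond character.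

A: The step drawn here, read from left to right, is a ring closure of an N-imidoyl nitrile imine to a 4H-1,2,4-triazole.

B: Where do the structures of the path come from?

A: The saddle point and the minima on both sides were optimised at B3LYP-D3(BJ)/def2-SVP in the gas phase. Every other level here is a single point on those geometries.

B: Then two things are open. How far does the barrier differ from that level to each of the others, and what is the barrier at each one?

A: Unless something else is named, an energy here is an electronic energy at B3LYP-D3(BJ)/def2-SVP in the gas phase and a barrier is counted from the reactant at its lowest located minimum. Let us take the shifts one level at a time.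

B: What does B3LYP/6-31G(d) do?

A: From B3LYP-D3(BJ)/def2-SVP to B3LYP/6-31G(d)//B3LYP-D3(BJ)/def2-SVP the barrier, counted from the reactant at its lowest located minimum, moves by 0.5 kcal/mol: the two values count as about the same; both barriers are in electronic energy in the gas phase.

B: And B3LYP/def2-SVP?

A: From B3LYP-D3(BJ)/def2-SVP to B3LYP/def2-SVP//B3LYP-D3(BJ)/def2-SVP the barrier, counted from the reactant at its lowest located minimum, rises by 1.8 kcal/mol; both barriers are in electronic energy in the gas phase.

B: Now the other functional name, first with the same basis set: PBE0-D3(BJ)/def2-SVP?

A: From B3LYP-D3(BJ)/def2-SVP to PBE0-D3(BJ)/def2-SVP//B3LYP-D3(BJ)/def2-SVP the barrier, counted from the reactant at its lowest located minimum, moves by 0.0 kcal/mol: the two values count as about the same; both barriers are in electronic energy in the gas phase.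

B: And PBE0-D3(BJ)/def2-TZVP?

A: From B3LYP-D3(BJ)/def2-SVP to PBE0-D3(BJ)/def2-TZVP//B3LYP-D3(BJ)/def2-SVP the barrier, counted from the reactant at its lowest located minimum, moves by 0.5 kcal/mol: the two values count as about the same; both barriers are in electronic energy in the gas phase.

B: What are the barriers themselves?

A: Level after level on the same structures (the saddle point and the minima on both sides, from B3LYP-D3(BJ)/def2-SVP), the barrier in electronic energy above the reactant at its lowest located minimum in the gas phase reads 5.8 kcal/mol at B3LYP-D3(BJ)/def2-SVP, 6.3 kcal/mol at B3LYP/6-31G(d), 7.6 kcal/mol at B3LYP/def2-SVP, 5.8 kcal/mol at PBE0-D3(BJ)/def2-SVP and 5.3 kcal/mol at PBE0-D3(BJ)/def2-TZVP.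

B: What about the whole step, from the open chain to the closed ring?

A: For the geometry's own level, the step carries a -54.5 kcal/mol reaction energy in electronic energy between the reactant and the product, each at its lowest located minimum at B3LYP-D3(BJ)/def2-SVP in the gas phase. Next come a -53.1 kcal/mol reaction energy in electronic energy between the reactant and the product, each at its lowest located minimum at B3LYP/6-31G(d)//B3LYP-D3(BJ)/def2-SVP in the gas phase and a -50.7 kcal/mol reaction energy in electronic energy between the reactant and the product, each at its lowest located minimum at B3LYP/def2-SVP//B3LYP-D3(BJ)/def2-SVP in the gas phase. The list ends with a -59.7 kcal/mol reaction energy in electronic energy between the reactant and the product, each at its lowest located minimum at PBE0-D3(BJ)/def2-SVP//B3LYP-D3(BJ)/def2-SVP in the gas phase and a -59.5 kcal/mol reaction energy in electronic energy between the reactant and the product, each at its lowest located minimum at PBE0-D3(BJ)/def2-TZVP//B3LYP-D3(BJ)/def2-SVP in the gas phase.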